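`CC(=O)N(C)c1cccc(-[c:3]2[n:4][s:1][c:7](=O)[o:8]2)c1`

A benzene ring is attached to C3 of `CC(=O)N(C)c1cccc(-[c:3]2[n:4][s:1][c:7](=O)[o:8]2)c1`, and at the position meta to C3 this benzene ring carries an amide nitrogen bearing a methyl group and an acetyl group. C3 is also bonded to N4 and O8. S1 lies between N4 and C7, and C7 bears an exocyclic carbonyl oxygen and is bonded to O8. The heterocycle of the reactant is five-membered and carries no formal charge. On the product side stand `CC(=O)N(C)c1cccc([C:3]#[N+:4][S-:1])c1` and `O=[C:7]=[O:8]`. The step drawn here, read from left to right, is a loss of carbon dioxide from a 1,3,4-oxathiazol-2-one to a nitrile sulfide.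

Two bonds of the ring break: C3-O8 and S1-C7. No bond forms between atoms that are unbonded in the reactant, and the new bonding on the product side lies between neighbours of the ring. The two breaks divide the ring into two fragments. One is the chain of C3, N4 and S1, still attached to the substituted benzene ring through C3. The other is C7 with O8 and the carbonyl oxygen. C3-N4, drawn as a double bond in the ring, is drawn as a triple bond in the nitrile sulfide, where C3 has the aryl carbon and N4 as its two neighbours. S1 is terminal there, bonded to N4 alone. The drawing places a formal positive charge on N4 and a formal negative charge on S1. C7-O8 rises to a double bond, and C7 then has two doubly bonded oxygens as its neighbours.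

The geometries come from B3LYP-D3(BJ)/def2-SVP and stay the same at both levels; each reaction energy is taken between the separate, relaxed molecules of the two sides; the energies are electronic, in the gas phase. This step's reaction energy reads 14.8 kcal/mol at B3LYP-D3(BJ)/def2-SVP and 22.2 kcal/mol at ωB97M-V/def2-TZVP; the shift is +7.4 kcal/mol. Over 261 counted steps of this class, the shift has a median of +7.5 kcal/mol, eight of ten from +6.1 kcal/mol to +9.0 kcal/mol; among those counted, this step lies inside that span. For a further step of this class, add 7.5 kcal/mol to its reaction energy at B3LYP-D3(BJ)/def2-SVP to estimate the one at ωB97M-V/def2-TZVP; the margin is 1.5 kcal/mol, as far as that span reaches from the median; such a margin covers the move from one level to the other and says nothing of the error left at the second. For this step the rule yields 14.8 kcal/mol plus 7.5 kcal/mol, that is 22.3 kcal/mol; the value computed at ωB97M-V/def2-TZVP is 22.2 kcal/mol, a gap of 0.1 kcal/mol, inside the margin.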